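Start with what you can read off the drawing: `COC(=O)[c:7]1c(=O)o[cH:3][cH:8][cH:5]1.c1coc([CH:6]=[CH2:9])n1>>COC(=O)[C@:7]12C(=O)O[C@H:3]([CH:8]=[CH:5]1)[CH2:9][C@@H:6]2c1ncco1`. On the left, the ester group sits on C7, beside the ring carbonyl, and C3 is bonded to the ring oxygen. C8 and C5 are the two ring carbons between C3 and C7, each with one hydrogen. In the second molecule the oxazole ring sits on C6, and C9 is a bare methylene end. As drawn, from left to right, this step is a Diels-Alder reaction of a 2-pyrone with an alkene.

What changes? C7-C6 forms and C3-C9 forms, so a bridged bicyclic lactone results. C6-C9 drops to a single bond, as do C7-C5 and C8-C3, and C5-C8 rises to a double bond.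

How high should the climb be? The forecaster reasoned that the ester group on C7 would pull electron density out of the ring. It reasoned that the vinyl oxazole would then donate into that ring. The lactone carbonyl and the oxazole ring should stabilise the charge developing on the way up. The barrier should then sit a bit below that of a plain pyranone with a plain alkene. And how far down should the product lie? The forecaster reasoned that trading two pi bonds for two sigma bonds would release a great deal of energy. It thought the lost ring stabilisation and the bridged lactone would give part of that back.

Now fix the convention: unless something else is named, an energy here is an electronic energy at ωB97M-V/def2-TZVP on geometries from B3LYP-D3(BJ)/def2-SVP in the gas phase, and a barrier is counted from the separated molecules. What does the calculation find for the saddle point? You get a 14.6 kcal/mol barrier in electronic energy above the separated molecules at ωB97M-V/def2-TZVP//B3LYP-D3(BJ)/def2-SVP in the gas phase. The blind forecast of 22.0 kcal/mol for the barrier in electronic energy above the separated molecules at ωB97M-V/def2-TZVP//B3LYP-D3(BJ)/def2-SVP in the gas phase came out 7.4 kcal/mol too high.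

But which barrier do you mean? Zero-point energy brings a 15.9 kcal/mol barrier in electronic energy with zero-point energy above the separated molecules at ωB97M-V/def2-TZVP//B3LYP-D3(BJ)/def2-SVP in the gas phase. Enthalpy brings a 15.3 kcal/mol barrier in enthalpy above the separated molecules at ωB97M-V/def2-TZVP//B3LYP-D3(BJ)/def2-SVP in the gas phase. The free energy of activation is the free energy of the saddle point minus that of the starting molecules, the quantity that enters a rate constant. Here you find a 30.0 kcal/mol barrier in free energy (harmonic, 1 atm) above the separated molecules at ωB97M-V/def2-TZVP//B3LYP-D3(BJ)/def2-SVP in the gas phase. What about the low modes? Grimme's treatment brings a 30.5 kcal/mol barrier in free energy (low modes after Grimme, 1 atm) above the separated molecules at ωB97M-V/def2-TZVP//B3LYP-D3(BJ)/def2-SVP in the gas phase. And the standard state? The harmonic treatment then brings a 28.1 kcal/mol barrier in free energy (harmonic, 1 M) above the separated molecules at ωB97M-V/def2-TZVP//B3LYP-D3(BJ)/def2-SVP in the gas phase.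

What about other levels of theory? Keeping the structures of the saddle point and of the minima on both sides as B3LYP-D3(BJ)/def2-SVP gave them, the barrier in electronic energy above the separated molecules in the gas phase is 8.7 kcal/mol at B3LYP-D3(BJ)/def2-SVP, 8.8 kcal/mol at B3LYP-D3(BJ)/6-31G(d), 11.9 kcal/mol at M06-2X/6-311+G(d,p), 14.4 kcal/mol at ωB97X-D/6-311+G(d,p) and 14.6 kcal/mol at ωB97M-V/def2-TZVP.

And a continuum solvent? Going from the gas phase to the SMD (solvation model based on density) continuum model of acetonitrile at B3LYP-D3(BJ)/def2-SVP, in electronic energy, moves the barrier, counted from the separated molecules, by 0.1 kcal/mol, which counts as about the same. For the other solvent, going from the gas phase to the SMD (solvation model based on density) continuum model of toluene at B3LYP-D3(BJ)/def2-SVP, in electronic energy, moves the barrier, counted from the separated molecules, by 0.2 kcal/mol, which counts as about the same.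

Where does the step lead? It reaches a -22.5 kcal/mol reaction energy in electronic energy between the minima at the two ends of the path at ωB97M-V/def2-TZVP//B3LYP-D3(BJ)/def2-SVP in the gas phase. The step shows a -30.7 kcal/mol reaction energy in electronic energy between the separate, relaxed molecules of the two sides at ωB97M-V/def2-TZVP//B3LYP-D3(BJ)/def2-SVP in the gas phase. The blind forecast of -24.0 kcal/mol for the reaction energy in electronic energy between the separate, relaxed molecules of the two sides at ωB97M-V/def2-TZVP//B3LYP-D3(BJ)/def2-SVP in the gas phase came out 6.7 kcal/mol too high.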